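Three atoms react in this step, and the groups on each of them can be read off the drawing: `CC(C)[SiH2:9][C:1](C)=[O:4]>>CC(C)[SiH2:9][O:4][C:1]C`. As drawn, from left to right, this step is a 1,2-shift of silicon from carbon to oxygen in an acylsilane.

What sits on the reacting atoms in `CC(C)[SiH2:9][C:1](C)=[O:4]`? C1 is the carbonyl carbon of an acetyl group: it bears a methyl group, a double bond to O4 and a single bond to Si9. O4 is a terminal oxygen, and C1 is its one neighbour. Si9 carries two hydrogens and an isopropyl group, and C1 completes its four bonds. The molecule is an open chain, with no ring anywhere in the drawing.

Which bonds change between these atoms? The bond Si9-C1 breaks. The new bond Si9-O4 forms. The bond C1-O4 drops to a single bond. All three changes lie among the same three atoms. The methyl group on C1, and the two hydrogens and the isopropyl group on Si9, keep their bonds throughout the step.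

What does the product hold that the reactant lacks? In `CC(C)[SiH2:9][O:4][C:1]C`, O4 stands between C1 and Si9, joined to each by a single bond. Si9 now bears O4 in the place of C1, and it still has four bonds. C1 is a carbene carbon: it bears the methyl group and O4 and has two bonds, where the reactant gave it four with the double bond counted twice. Reactant and product are neutral isomers.

Barriers from the reactant at its lowest located minimum, in electronic energy, in the gas phase, on geometries optimised at B3LYP-D3(BJ)/def2-SVP.

This step's barrier is 29.5 kcal/mol at M06-2X/def2-TZVP and 29.3 kcal/mol at ωB97M-V/def2-TZVP: it moves by -0.2 kcal/mol. Of its class 77 steps are computed alike: for them that move has a median of -0.2 kcal/mol, and eight of ten lie between -0.4 kcal/mol and 0.0 kcal/mol: this step lies inside that span. Between M06-2X/def2-TZVP and ωB97M-V/def2-TZVP the class's median move is small, -0.2 kcal/mol: on a next step of this class computed alike it is the allowance that counts: 0.2 kcal/mol around the barrier at M06-2X/def2-TZVP with the median added, as in eight of ten or more of these steps. For this step the sum is 29.3 kcal/mol and the barrier at ωB97M-V/def2-TZVP 29.3 kcal/mol: 0.0 kcal/mol apart, within the allowance; without the median added the miss is 0.2 kcal/mol; this step is itself among the 77 steps counted.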